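The reactant `C[C:6]1(C)[NH:1][NH:8][CH2:3][CH:9]1O` is a saturated five-membered ring in which two nitrogen atoms, N1 and N8, stand side by side, each bearing one hydrogen. C6 is joined to N1 and carries two methyl groups. C9, its neighbour in the ring, carries the hydroxyl group. C3 is an unsubstituted methylene that links C9 to N8. With labels the step is written `C[C:6]1(C)[NH:1][NH:8][CH2:3][CH:9]1O>>[H]/[N:8]=[NH+:1]/[C-:6](C)C.O[CH:9]=[CH2:3]`. Two ring bonds are given up: C6-C9 breaks, and C3-N8 breaks. What remains is a three-atom fragment made of C6, N1 and N8, drawn with N1-N8 now a double bond, a positive formal charge on N1 and a negative one on C6, namely `[H]/N=[NH+]/[C-](C)C`, and a two-carbon fragment made of C9 and C3, drawn with a double bond and still bearing the hydroxyl group, namely `C=CO`.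

From the structures alone the forecaster reasoned that a neutral ring is traded for a charge-separated fragment and an alkene, so the step should cost a great deal of energy. It reasoned that this cost would be carried into the barrier, which it expected to be large. The forecaster argued that the same cost should place the transition state late on the path. On the sequence, the forecaster thought that the bond between the dimethyl-bearing carbon and the hydroxyl-bearing carbon would give way before the bond between the methylene and its nitrogen. It reasoned that this cleavage would set the carbanion centre next to the positive nitrogen, while the methylene-nitrogen bond was thought to receive less help. The forecaster expected no intermediate, so the path should run in one stage.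

Two conventions are needed to follow the path. For the energies, barriers are counted from the minimum at the reactant end of the path; unless something else is named they are given in electronic energy, in the gas phase, at B3LYP-D3(BJ)/def2-SVP. For the bonds, bond orders are Wiberg bond orders in the IAO basis.

The place to look at is the pair of breaking bonds on either side of the two-carbon fragment. In the opening part of the stretch, at 27% of the stretch of the path in which the bonds change the electronic energy at B3LYP-D3(BJ)/def2-SVP in the gas phase is 34.2 kcal/mol above the minimum at the reactant end of the path, with C6-C9 at 1.93 Å (bond order 0.71), C3-N8 at 1.93 Å (0.75). What to look at next is how the two bonds share the change. C6-C9 reaches half of its change at 46% of the stretch of the path in which the bonds change, and C3-N8 reaches half of its change at 45% of that stretch. Concerning the sequence, the blind forecast that C6-C9 would change before C3-N8 along the path stays open: the calculation does not settle it.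

Where does the saddle point lie? In the calculation, the transition state lies at 57% of the stretch of the path in which the bonds change, and there C3-N8 and C6-C9 are about equally far along at the transition state. The blind forecast that the transition state would be late holds: judged by how far the bond changes have come, the transition state is late. The top of the path corresponds to a barrier of 48.3 kcal/mol in electronic energy above the minimum at the reactant end of the path at B3LYP-D3(BJ)/def2-SVP in the gas phase. A single-point energy on the same geometry yields a barrier of 58.0 kcal/mol in electronic energy above the minimum at the reactant end of the path at ωB97M-V/def2-TZVP//B3LYP-D3(BJ)/def2-SVP in the gas phase. As to the height, the blind forecast of 48.0 kcal/mol for the barrier in electronic energy above the minimum at the reactant end of the path at B3LYP-D3(BJ)/def2-SVP in the gas phase came out 0.3 kcal/mol too low, which counts as a hit.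

Beyond the saddle point the question is how far apart the two fragments stand when the bond changes come to an end. Close to the product end, at 98% of the stretch of the path in which the bonds change the electronic energy at B3LYP-D3(BJ)/def2-SVP in the gas phase is 40.2 kcal/mol above the minimum at the reactant end of the path, with C6-C9 at 2.71 Å (bond order 0.05), C3-N8 at 2.73 Å (0.06). On the shape of the profile, the blind forecast that the path would run in one stage holds: the path runs in one stage.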